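`C[C-:4]=[N+:1]=[C:6](C)N.C#[CH:8]`

C4-H8 and C6-C8 are the bonds to be made and C8-H8 is the bond to be broken in `C[C-:4]=[N+:1]=[C:6](C)N.C#[CH:8]>>C#[C:8][C:6](C)(N)/[N:1]=[CH:4]/C`. In this step, as in every member of its class, a carbon-carbon bond forms, a carbon-hydrogen bond forms, a carbon-hydrogen bond breaks and a carbon-nitrogen double bond becomes a single bond; the members are steps that start from two molecules, all from a public data set and recomputed here. The class takes in which changing bonds share an atom and leaves out all else in a structure; in size the members go up to 9 non-hydrogen atoms.

What are the two molecules? The first, `C[C-:4]=[N+:1]=[C:6](C)N`, is an open chain of three atoms, C4, N1 and C6, joined by two double bonds. C4 carries a methyl group and the formal negative charge, N1 carries the formal positive charge, and C6 carries a methyl group and an amino group. The second, `C#[CH:8]`, is ethyne: C8 carries H8 and stands at one end of the carbon-carbon triple bond.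

Which atoms meet? The two ends of the chain, C4 and C6, are the atoms that receive a new bond. C8 attaches to C6, and the new bond C6-C8 forms. H8 passes from C8 to C4: C8-H8 breaks and C4-H8 forms. C6-N1 drops to a single bond.

What is new in the product? In `C#[C:8][C:6](C)(N)/[N:1]=[CH:4]/C`, C6 now bears an ethynyl group through C8, beside its methyl group, its amino group and N1. C4 now bears the former H8 beside its methyl group. The product as drawn carries no formal charges.

Barriers from the separated molecules, in electronic energy, in the gas phase, on geometries optimised at B3LYP-D3(BJ)/def2-SVP. +2.9 kcal/mol: by so much this step's barrier moves from B3LYP-D3(BJ)/def2-SVP, 4.4 kcal/mol, to ωB97M-V/def2-TZVP, 7.3 kcal/mol. The 54 steps of its class computed alike show +3.3 kcal/mol in the median for that change, eight of ten between +0.2 kcal/mol and +5.4 kcal/mol: this step lies inside that span. For a next step of this class computed alike, add the class's median to its barrier at B3LYP-D3(BJ)/def2-SVP and allow 3.1 kcal/mol either way for the barrier at ωB97M-V/def2-TZVP: it held in eight of ten or more of these steps. This step itself: 4.4 kcal/mol at B3LYP-D3(BJ)/def2-SVP against 7.3 kcal/mol at ωB97M-V/def2-TZVP, 2.9 kcal/mol apart; with the median added 7.7 kcal/mol, 0.4 kcal/mol apart: within the allowance. This step is itself among the 54 steps counted.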